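`CC(=O)/[CH:9]=[N+:3](/C)[O-:2].c1cc([C:7]#[CH:5])co1`

Notes to self: the ring to keep in view at the saddle point holds five reacting atoms, C9, N3, O2, C5 and C7, in `CC(=O)/[CH:9]=[N+:3](/C)[O-:2].c1cc([C:7]#[CH:5])co1>>CC(=O)[C@H:9]1[N:3](C)[O:2][CH:5]=[C:7]1c1ccoc1`. As drawn, from left to right, this step is a 1,3-dipolar cycloaddition of a nitrone to an alkyne.

Reading the structures: in `CC(=O)/[CH:9]=[N+:3](/C)[O-:2]`, C9 is double-bonded to N3. N3 carries a positive formal charge, a methyl group and O2, which has a negative formal charge, and C9 carries the acetyl group. In `c1cc([C:7]#[CH:5])co1`, C7 and C5 are joined by a triple bond; C7 carries the furan ring and C5 carries a hydrogen. Two new bonds must form: C9-C7 and O2-C5. C9-N3 drops to a single bond, and C5-C7 drops to a double bond. The saddle point is s-trans: the non-reacting carbonyl group on C9 has its oxygen on the side of its bond to C9 away from the double bond C9-N3.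

Where does the geometry come from? The saddle point and the minima on both sides were optimised at B3LYP-D3(BJ)/def2-SVP in gas phase, and each other level here is a single point on those geometries. Energies are given in electronic energy at B3LYP-D3(BJ)/def2-SVP in the gas phase and a barrier is counted from the separated molecules, unless something else is named. What does a change of level do to this one barrier, and how high is the barrier at each level?

Start with the single point in the same basis set. With B3LYP-D3(BJ)/def2-SVP as the reference, B3LYP/def2-SVP//B3LYP-D3(BJ)/def2-SVP gives a barrier, counted from the separated molecules, that is 8.9 kcal/mol higher, in electronic energy in the gas phase. Then the remaining single point, in the other basis set. With B3LYP-D3(BJ)/def2-SVP as the reference, PBE0-D3(BJ)/def2-TZVP//B3LYP-D3(BJ)/def2-SVP gives a barrier, counted from the separated molecules, that is 3.4 kcal/mol higher, in electronic energy in the gas phase.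

Now the barriers themselves, with the reference at the head and the other two in the same order. On the geometries optimised at B3LYP-D3(BJ)/def2-SVP, the saddle point's and those of the minima on both sides, the barrier in electronic energy above the separated molecules in the gas phase comes to 7.6 kcal/mol at B3LYP-D3(BJ)/def2-SVP, 16.5 kcal/mol at B3LYP/def2-SVP and 11.0 kcal/mol at PBE0-D3(BJ)/def2-TZVP.

The step as a whole comes next: what separates the two sides in energy? The calculation has a reaction energy that comes to -48.8 kcal/mol in electronic energy between the separate, relaxed molecules of the two sides at B3LYP-D3(BJ)/def2-SVP in the gas phase. Next comes a reaction energy that comes to -40.6 kcal/mol in electronic energy between the separate, relaxed molecules of the two sides at B3LYP/def2-SVP//B3LYP-D3(BJ)/def2-SVP in the gas phase. The third level gives a reaction energy that comes to -50.5 kcal/mol in electronic energy between the separate, relaxed molecules of the two sides at PBE0-D3(BJ)/def2-TZVP//B3LYP-D3(BJ)/def2-SVP in the gas phase.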